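Two bonds have to be made in `[CH:1]#[N+:8][CH2-:4].CN(C)[CH:5]=[CH2:9]>>CN(C)[C@@H:5]1[CH2:4][N:8]=[CH:1][CH2:9]1`, C1-C9 and C4-C5, and none has to be broken. As drawn, from left to right, this step is a 1,3-dipolar cycloaddition of a nitrile ylide to an alkene. The nitrile ylide `[CH:1]#[N+:8][CH2-:4]` is a chain of three heavy atoms: C1 carries one hydrogen and a triple bond to N8, N8 carries the formal positive charge, and C4, a methylene end, carries the formal negative charge. The alkene `[CH2:9]=[CH:5]N(C)C` has two different ends: C5 bears one hydrogen and the dimethylamino group, and C9 is a methylene end. C9-C5 drops to a single bond, and the carbon-nitrogen triple bond at C1 becomes a double bond. The product `CN(C)[C@H:5]1[CH2:9][CH:1]=[N:8][CH2:4]1` has a new five-membered ring of four carbons and one nitrogen and carries no formal charges; C5 is now a stereocentre. Counted from the separated molecules: electronic energies, gas phase, geometries from B3LYP-D3(BJ)/def2-SVP throughout. This step's barrier is 11.6 kcal/mol at M06-2X/def2-TZVP and 12.6 kcal/mol at ωB97M-V/def2-TZVP: it moves by +1.0 kcal/mol. Eight of ten of the 105 steps of its class computed alike show a move between -0.5 kcal/mol and +0.1 kcal/mol, with a median of -0.2 kcal/mol: this step lies over the upper end of that span. In the median the class hardly moves, by -0.2 kcal/mol: what matters is the allowance; take the barrier at M06-2X/def2-TZVP of a next step computed alike and add the median of its class; the barrier at ωB97M-V/def2-TZVP should lie within 0.3 kcal/mol of that: eight of ten or more of the counted steps lay inside. With nothing added this step's barriers at M06-2X/def2-TZVP and at ωB97M-V/def2-TZVP lie 1.0 kcal/mol apart; the class's median added gives a sum of 11.4 kcal/mol, 1.2 kcal/mol away: outside the allowance; for this one step adding the median widens the miss. This step belongs to the 105 steps counted.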